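For the step `[C@@H]1([C@@H]2C3([C@H]([C@H]1C(N(c1[c:6]cc(Br)nc1)C[CH:9]=[CH2:3])=O)CC2)CC3)C(NC1CCNCC1)=O>>C12([C@H]3[C@@H]([C@@H]([C@@H]2CC3)C(=O)N2C[CH:9][CH2:3][c:6]3cc(ncc23)Br)C(=O)NC2CCNCC2)CC1`, how long is the forming bond at the transition state, and how large is the barrier? C6 is the radical carbon of the pyridine ring, and it sits next to the ring carbon that bears the amide nitrogen. Bromine stands on the ring carbon beside the ring nitrogen. The amide nitrogen also carries the acyl group and the allyl group, whose terminal methylene is C3 and whose inner carbon is C9. C3-C6 forms and C3-C9 becomes a single bond, so a new ring closes and C9 carries the radical in the product. The drawing shows a closure of a six-membered ring by an aryl radical at an allyl group.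

The forecaster reasoned that the aryl radical should be very reactive. It argued that the unpaired electron would sit in an orbital of high s character. The forecaster expected the tether to raise the cost of the addition, because C3 would have to reach the radical orbital in the aryl plane. It thought the amide nitrogen would also give up some conjugation. The forecaster judged that the transition state should be early, with a long forming bond. It expected the ring constraint to pull that bond slightly shorter than in an open addition.

At the saddle point the calculation gives a C3-C6 length of 2.34 Å at the transition state, next to C3-C9 at 1.34 Å in the transition state. The forecast of 2.27 Å for C3-C6 lay 0.07 Å too short. For comparison, the two outer structures give C3-C9 of length 1.32 Å at the start of the path, C3-C9 at 1.49 Å at the path's end and C3-C6 at 1.50 Å at the product end of the path.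

Now the energies: gas-phase electronic energy is meant, measured from the minimum at the start of the path. OrbMol v2 (a neural network potential) yielded energies and structures. The closure has a 3.5 kcal/mol barrier. The blind forecast of 9.0 kcal/mol for the barrier was 5.5 kcal/mol too high. For the step as a whole, the calculation arrives at a reaction energy of -41.2 kcal/mol between the minima at either end. The barrier belongs to one starting conformer. The potential approximates ωB97M-V/def2-TZVPD.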